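Which bonds have to be made and broken, named by atom label, can be read off the reaction as drawn: `C1COC(/[CH:4]=[S+:1]/[O-:6])O1.CC(C)(C)[C:9]#[CH:7]>>CC(C)(C)[C:9]1=[CH:7][C@@H:4](C2OCCO2)[S:1][O:6]1`. The step drawn here, read from left to right, is a 1,3-dipolar cycloaddition of a sulfine (a thiocarbonyl oxide) to an alkyne. Two bonds have to be made: C4-C7 and O6-C9. Nothing on the drawing comes apart outright; what gives way is multiple bonding. C4-S1 drops to a single bond, and C7-C9, triple in the alkyne, drops to a double bond.

The sulfine carries its reacting atoms in a row: C4 is double-bonded to S1, and S1 is single-bonded to O6. As drawn, S1 bears a formal positive charge and O6 a formal negative charge. C4 has one hydrogen and one carbon substituent, a cyclic acetal: a five-membered ring of two oxygens and three carbons, attached through the carbon that lies between the two oxygens. That ring stands unchanged on both sides of the arrow.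

The alkyne is terminal. C7 is the end carbon and bears one hydrogen; C9 bears a tert-butyl group. The two ends of the alkyne differ, and the drawing pairs them one way: C7 goes to the carbon C4, and C9 goes to the oxygen O6.

The product holds a new ring running C4, C7, C9, O6, S1. C4 now bears its hydrogen, the acetal carbon, C7 and S1, and is drawn as a stereocentre. S1 lies between C4 and O6, and the formal charges are gone.

On geometries from B3LYP-D3(BJ)/def2-SVP throughout: electronic energies in the gas phase, with barriers from the separated molecules. -6.8 kcal/mol: by so much this step's barrier moves from B3LYP/def2-SVP, 14.8 kcal/mol, to B3LYP-D3(BJ)/def2-SVP, 8.0 kcal/mol. The 511 steps of its class computed alike show -8.9 kcal/mol in the median for that change, eight of ten between -10.6 kcal/mol and -6.8 kcal/mol: this step lies at the upper edge of that span. Add the class's median to a barrier at B3LYP/def2-SVP: in eight of ten or more of these steps the sum lay within 2.1 kcal/mol of the barrier at B3LYP-D3(BJ)/def2-SVP; on a next step of the class allow for as much. For this step the sum is 5.9 kcal/mol and the barrier at B3LYP-D3(BJ)/def2-SVP 8.0 kcal/mol: 2.1 kcal/mol apart, within the allowance. Oxidised sulfur needs a larger basis than def2-SVP. With the geometries unchanged, a better level, ωB97M-V/def2-TZVP, gives this step a barrier of 19.2 kcal/mol.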